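Start with what stays put. Every bond you see at the start is there at the end, each stereocentre keeps its sense, and the piperidine ring with its carboxylic acid group sits unbroken on both sides of the step. What moves, then? The step, each time, is a turn around the bond between two aromatic rings, by way of the flat form. Two molecules carry this lesson, and all their figures have one origin. OrbMol v2 (a neural network potential) supplied both geometries and energies. Take `O=C(O)[C@@H]1CCCN(CCN/N=[CH:5]/[c:2]2ccc[cH:7][c:4]2-[c:6]2[c:3](F)ccc(F)[cH:8]2)C1`, case A, and set `O=C(O)[C@H]1CNC[C@@H](CN/[N:19]=[CH:18]/[c:11]2[c:12](-[c:13]3[cH:14]ccc[c:16]3[F:20])[cH:15]c[s:21]2)C1`, case B, beside it.

Read the drawings from the outside in. In case A the piperidine nitrogen holds a chain of two carbons, then an amine nitrogen, then an imine nitrogen and its imine carbon, which bears H5. In case B a ring carbon holds one methylene group, then an amine nitrogen, then N19 and C18, which bears H18, and the piperidine nitrogen carries hydrogen.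

Alike at the moving part is the plan: one end of each axis lies on a fluorinated benzene ring, the other on the aromatic ring that carries the chain. That chain-bearing ring is where the two part ways: a benzene ring in case A, a thiophene ring in case B, with S21 bonded to C11. The fluorinated ring of case A also holds a further fluorine, on the carbon bonded to C8, whereas case B has one fluorine on that ring.

Walk case A first. Of the four atoms beside the axis of case A, C7 bears a hydrogen, C2 bears an alkene or imine carbon, C8 bears a hydrogen and C3 bears a fluorine. Which atoms face each other on the way through? In the flat form of case A C2 lines up with C8, and C7 with C3. H5 sits on the imine carbon and H8 on C8. Where C2 of case A passes C8, the nearest approach is H5···H8 at 1.80 Å. At the transition state the twist about C4-C6 of case A comes to 6°; it is about 60° in the first minimum and about 60° in the second minimum.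

Now take case B atom by atom. Of the four atoms beside the axis of case B, C16 bears a fluorine, C14 bears a hydrogen, C11 bears an alkene or imine carbon and C15 bears a hydrogen. At the saddle point C11 of case B faces C14 and C15 faces C16. Where C11 of case B passes C14, H18···H14 closes to 1.95 Å in the transition structure. On the edge where C15 of case B faces C16, the closest contact at the saddle point is H15···F20 at 2.10 Å. The twist about C12-C13 of case B is about 50° in the first minimum, 9° at the transition state and about 50° in the second minimum. At the saddle point C12-C13 of case B comes to 1.49 Å; it is 1.48 Å in the first minimum and 1.48 Å in the second minimum. C18-C11 of case B turns as well on the way.

Now for the energies, on one common footing. The scale is gas-phase electronic energy, from the first minimum. You climb to a saddle point 14.4 kcal/mol above the start for case A, and you pay a 7.8 kcal/mol barrier for case B. Each barrier comes from one starting conformer only. Where does each path end? The end of case A lies at 0.0 kcal/mol against the start, which counts as level, and end minus start of case B is 0.0 kcal/mol, too little to call one the lower. Case A has the higher barrier, 6.6 kcal/mol above that of case B. Now set the drawings side by side again, with a thiophene ring on one and a benzene ring on the other. These are different molecules, so a gap in barrier need not come from the axis alone. Keep the origin of the figures in mind as well. The potential stands in for ωB97M-V in def2-TZVPD. One last word concerns the path itself. One transition state was located per molecule, and others may exist.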